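Start with what sits around the reacting atoms in `N#CC[N:2]=[N+:9]=[N-:3].C[C:1]#[C:5]c1ccco1>>C[c:1]1[n:3][n:9][n:2](CC#N)[c:5]1-c1ccco1`. On the azide, N2 carries a cyanomethyl group, a methylene with a cyano group on it, while N9 in the middle bears the positive charge and N3 at the end bears the negative one. On the alkyne, C1 carries a methyl group and C5 a furan ring, attached through the ring carbon next to the oxygen. The step drawn here, read from left to right, is a 1,3-dipolar cycloaddition of an azide to an alkyne. Two new bonds are drawn, N2-C5 and N3-C1, and they close the ring of `C[c:1]1[n:3][n:9][n:2](CC#N)[c:5]1-c1ccco1`. That new ring has five atoms, three of them nitrogen. In it, the furan ring on C5 stands beside the cyanomethyl group on N2, and the methyl group on C1 stands beside N3.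

Anyone planning this reaction asks for the barrier, and that word needs care. How high is the climb to the saddle point? From which starting point is it counted? How much does the figure move when the same geometries get a different energy recipe?

A convention comes first: what follows is electronic energy at ωB97M-V/def2-TZVP on geometries from B3LYP-D3(BJ)/def2-SVP in the gas phase, with each barrier counted from the separated molecules, wherever nothing else is named. On that footing, the calculation has a barrier that comes to 18.4 kcal/mol above the separated molecules, in electronic energy at ωB97M-V/def2-TZVP//B3LYP-D3(BJ)/def2-SVP in the gas phase. The two molecules can also be taken from the complex they form, and the same saddle point then has a barrier that comes to 25.9 kcal/mol above the complex of the two partners, in electronic energy at ωB97M-V/def2-TZVP//B3LYP-D3(BJ)/def2-SVP in the gas phase.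

How far apart do the two starting points lie at the level used for the geometries? Counted from the complex of the two partners the barrier in electronic energy at B3LYP-D3(BJ)/def2-SVP in the gas phase is 10.1 kcal/mol higher than counted from the separated molecules. One caution: in a basis of this size each partner borrows the other's basis functions once the two are close, which lowers the complex and the transition state by a few kcal/mol against the separated molecules (basis-set superposition).

Now keep the geometries and change only the recipe for the energy. What does each recipe give? The barrier in electronic energy above the separated molecules in the gas phase, always with the saddle point and the minima on both sides as optimised at B3LYP-D3(BJ)/def2-SVP, comes to 12.1 kcal/mol at B3LYP-D3(BJ)/def2-SVP, 11.2 kcal/mol at B3LYP-D3(BJ)/6-31G(d), 16.5 kcal/mol at M06-2X/6-31G(d), 21.5 kcal/mol at M06-2X/def2-TZVP and 18.4 kcal/mol at ωB97M-V/def2-TZVP. Each recipe can then be set against the level of the geometries. For the first comparison, from B3LYP-D3(BJ)/def2-SVP to B3LYP-D3(BJ)/6-31G(d)//B3LYP-D3(BJ)/def2-SVP the barrier, counted from the separated molecules, moves by 0.9 kcal/mol: the two values count as about the same; both barriers are in electronic energy in the gas phase. In the second, from B3LYP-D3(BJ)/def2-SVP to M06-2X/6-31G(d)//B3LYP-D3(BJ)/def2-SVP the barrier, counted from the separated molecules, rises by 4.4 kcal/mol; both barriers are in electronic energy in the gas phase. In the third, from B3LYP-D3(BJ)/def2-SVP to M06-2X/def2-TZVP//B3LYP-D3(BJ)/def2-SVP the barrier, counted from the separated molecules, rises by 9.4 kcal/mol; both barriers are in electronic energy in the gas phase.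

Where does the path end? It ends at the closed ring. The step has a -66.4 kcal/mol reaction energy between the minima at the two ends of the path, in electronic energy at ωB97M-V/def2-TZVP//B3LYP-D3(BJ)/def2-SVP in the gas phase. The path shows a -64.4 kcal/mol reaction energy between the minima at the two ends of the path, in electronic energy at B3LYP-D3(BJ)/def2-SVP in the gas phase.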